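`C/[CH:1]=[S+:7]/[O-:6].c1coc([C:9]2=[CH:5]CCCC2)n1`

Which bonds have to be made and broken, atom by atom? Read the labels C1, S7, O6, C5 and C9 in this reaction: `C/[CH:1]=[S+:7]/[O-:6].c1coc([C:9]2=[CH:5]CCCC2)n1>>C[C@@H:1]1[S:7][O:6][C@:9]2(c3ncco3)CCCC[C@H:5]12`.

The step drawn here, read from left to right, is a 1,3-dipolar cycloaddition of a sulfine (a thiocarbonyl oxide) to an alkene. This sulfine has two forms, and this step starts from the one with the larger group on carbon across from the oxygen; its barrier and reaction energy count from that form alone.

What do you have on the left? The sulfine is a chain of three atoms, C1, S7 and O6. C1 carries a methyl group and one hydrogen, and a double bond joins it to S7. S7 bears a formal positive charge, and O6, bonded to S7, bears a formal negative one. The alkene is a cyclohexene whose double bond runs between C5 and C9. C5 carries one hydrogen. C9 carries an oxazole ring, attached through the ring carbon that stands between the ring's oxygen and its nitrogen.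

Which new bonds do you draw? C1-C5 forms, and O6-C9 forms. What happens to the two double bonds? C1-S7 drops to a single bond, and C5-C9 drops to a single bond. What do you find on the right? You have a five-membered ring of C1, S7, O6, C9 and C5, and the six-membered ring shares the C5-C9 bond with it. The formal charges on S7 and O6 are gone. C9 now carries an oxygen, the oxazole ring and two carbons of the six-membered ring. In the product as drawn, C1, C5 and C9 are stereocentres.

The geometries are those optimised in the gas phase, and a solvent model enters by single-point energies on them; the level is B3LYP-D3(BJ)/def2-SVP throughout, and the kind of energy is electronic; each barrier stands above the separated molecules. In the gas phase this step's barrier is 7.1 kcal/mol; in a conductor-like polarizable continuum model of toluene it is 8.2 kcal/mol; that makes a shift of +1.1 kcal/mol. In the class as counted, 492 steps, eight of ten shifts lie from +0.7 kcal/mol to +1.9 kcal/mol, around a median of +1.3 kcal/mol; this step is not one of the counted; it lies within that span. For a further step that belongs to this class, the class's rule gives that step's barrier in the conductor-like model of toluene as the one in the gas phase plus 1.3 kcal/mol, in most cases within 0.6 kcal/mol (so far does the span reach from its median); the margin speaks of the shift alone and leaves open whether the continuum model is right. Worked through for this step, 7.1 kcal/mol plus 1.3 kcal/mol equals 8.4 kcal/mol, beside 8.2 kcal/mol computed in the conductor-like model of toluene, so that 0.2 kcal/mol lies between the two, inside the margin; the barrier in the gas phase, left as it is, lies 1.1 kcal/mol from the value computed in the conductor-like model of toluene.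

How often such an estimate holds was counted on some computed cases of the class; for further cases it may hold less often.

Oxidised sulfur needs a larger basis than def2-SVP. For steps of this kind the more reliable ωB97M-V/def2-TZVP puts the gas-phase barrier about 12 kcal/mol higher than B3LYP-D3(BJ)/def2-SVP does, which would make it about 19 kcal/mol for this step.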